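The acetyl member is `CC(=O)[C:2](=[O:4])[CH2:7][Si:8](C)(C)C>>CC(=O)[C:2]([O:4][Si:8](C)(C)C)=[CH2:7]`, and the cyclopropyl member is `C[Si:8](C)(C)[CH2:7][C:2](C1CC1)=[O:4]>>C[Si:8](C)(C)[O:4][C:2](C1CC1)=[CH2:7]`. Read from left to right, both reactions drawn here are of one class: each is a 1,3-shift of a silyl group from carbon to oxygen.

One group is swapped between the two structures: C2 carries an acetyl group in the acetyl member and a cyclopropyl ring in the cyclopropyl member. The rest of the starting material is shared. Each is a ketone with C2 as its carbonyl carbon, double-bonded to O4 and joined to the methylene carbon C7, and C7 carries a trimethylsilyl group through Si8. In the acetyl member, the swapped group puts a second ketone carbonyl right beside C2. In the cyclopropyl member, it puts a three-membered carbon ring there, attached through one ring carbon. Both reactions make and break the same bonds: Si8-O4 forms and Si8-C7 breaks. C2-O4 drops to a single bond, and C7-C2 rises to a double bond. The swapped group therefore sits on the middle atom of the C7, C2, O4 chain, two bonds from Si8, and its own bond to C2 is drawn intact on both sides. Each product is a silyl enol ether, with a terminal methylene at C7 and the trimethylsilyl group on O4.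

The level B3LYP-D3(BJ)/def2-SVP and the gas phase apply to every barrier here; the two barriers have the same kind of zero: the reactant at its lowest located minimum; no structure is optimised anew for the other kind of energy: geometries and harmonic frequencies are those of B3LYP-D3(BJ)/def2-SVP; no lower barrier is named where the two lie within 1.0 kcal/mol; the zero-point-corrected energy is the electronic energy plus the zero-point energy of the harmonic vibrations.

For the acetyl member the barrier in electronic energy is 37.2 kcal/mol, for the cyclopropyl member it is 34.1 kcal/mol; between the two lies a gap of 3.1 kcal/mol, the cyclopropyl member being the lower.

In the zero-point-corrected energy the calculation gives 36.1 kcal/mol for the acetyl member and 33.2 kcal/mol for the cyclopropyl member: the cyclopropyl member has the lower barrier, by 2.9 kcal/mol.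

Going from electronic energy to the zero-point-corrected energy, the barrier of the acetyl member moves by -1.1 kcal/mol, that of the cyclopropyl member by -0.9 kcal/mol; the gap, the cyclopropyl member's barrier less the acetyl member's, goes from -3.1 kcal/mol to -2.9 kcal/mol: a move of 0.2 kcal/mol.

Taking the counted pairs of the class together, 196 pairs of 185 reactions, a gap moves by 0.2 kcal/mol in the median where a barrier moves by 0.9 kcal/mol (sizes alone), and by 0.3 kcal/mol or less in eight pairs of ten; the order that is called in electronic energy, in 127 pairs, stands in the zero-point-corrected energy in 122, is turned round in none and is too close to call in 5; this pair is among those counted.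

If a further pair of this class is in question, the gap in the zero-point-corrected energy is usually found within 0.3 kcal/mol of the gap in electronic energy; a barrier by itself moves by 0.9 kcal/mol in the median, at least twice as far as a gap (0.2 kcal/mol); these numbers are on the change of the kind of energy alone, not on how true the harmonic treatment is.

This pair's gap moves by 0.2 kcal/mol, within the allowance of 0.3 kcal/mol; the cyclopropyl member has the lower barrier in electronic energy and in the zero-point-corrected energy alike: the order holds.

How often such an estimate holds was counted on some computed cases of the class; for further cases it may hold less often.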